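Right, the drawing comes first. Here is the step: `C1CC1[C:3]#[N+:4][CH2-:1].C1CC[C:5](=[O:8])C1>>C1CC[C:5]2(C1)[C:3](C1CC1)=[N:4][CH2:1][O:8]2`. On the left partner, a cyclopropyl ring sits on C3. C3 is tied to N4 by a triple bond, and N4 carries C1, a methylene end. C1 has two hydrogens and is bonded to nothing but N4. N4 bears a formal plus charge and C1 a formal minus charge. On the right partner, C5 is the carbonyl carbon of a cyclopentanone ring, and O8 is its oxygen. Two ring carbons flank C5. That ring has no substituent.

As drawn, from left to right, this step is a 1,3-dipolar cycloaddition of a nitrile ylide to a carbonyl group.

Now the bonds. I compare the two sides atom by atom. C3-C5 forms. C1-O8 forms. Those are the two new bonds, and they close a ring. The product holds a five-membered ring with one oxygen, one nitrogen and three carbons. That ring shares one carbon with the cyclopentane ring. C5-O8 drops to a single bond. In the product, C5 carries O8, C3 and two ring carbons. The carbon-nitrogen triple bond of the left partner is a double bond in the product. C1 now sits between N4 and O8. The cyclopropyl ring is still on C3. That settles the drawing.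

Next I walk the path from the reactant end. Unless something else is named, an energy here is an electronic energy at B3LYP-D3(BJ)/def2-SVP in the gas phase and a barrier is counted from the complex of the two partners. By bond order is meant the Wiberg bond order in the IAO basis, by charge the IAO charge. I start with the two atom pairs C3-C5 and C1-O8. 25% into the stretch of the path in which the bonds change, the electronic energy at B3LYP-D3(BJ)/def2-SVP in the gas phase stands at 10.6 kcal/mol above the complex of the two partners; C3-C5 is 2.37 Å long (bond order 0.17), C1-O8 is 2.63 Å long (0.07).

Where does the transition state lie? The transition state lies at 48% of the stretch of the path in which the bonds change.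

How far have the two new bonds come there? The two forming bonds have made 29% of their change in bond order at the transition state, on average: by that measure (under 40% early, over 60% late) it is early; where it lies on the way, in per cent of the stretch, is another measure.

How high is the barrier? The climb comes out as a 13.3 kcal/mol barrier above the complex of the two partners, in electronic energy at B3LYP-D3(BJ)/def2-SVP in the gas phase. Beside it stands a 13.2 kcal/mol barrier above the complex of the two partners, in electronic energy at ωB97M-V/def2-TZVP//B3LYP-D3(BJ)/def2-SVP in the gas phase.

Along the path the bonds change in one stage.

Back to C3-C5 and C1-O8. 100% into the stretch of the path in which the bonds change, the electronic energy at B3LYP-D3(BJ)/def2-SVP in the gas phase stands at 33.8 kcal/mol below the complex of the two partners; C3-C5 is 1.60 Å long (bond order 0.94), C1-O8 is 1.55 Å long (0.88). The point at 100% of that stretch is not the path's end: its energy stands 9.3 kcal/mol above the minimum at the product end of the path. The calculation gives a reaction energy that comes to -43.1 kcal/mol between the minima at the two ends of the path, in electronic energy at B3LYP-D3(BJ)/def2-SVP in the gas phase. On the same geometries the more reliable ωB97M-V/def2-TZVP gives this step a reaction energy of -51.3 kcal/mol.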